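The bonds to be made and broken stand at the named atoms of this reaction: `N[NH:3][NH:9][CH2:7][CH3:2]>>N/[N:3]=[NH+:9]\[CH2-:7].[CH4:2]`. What changes in this step is this: a carbon-hydrogen bond forms, a carbon-carbon bond breaks, a hydrogen-nitrogen bond breaks and a nitrogen-nitrogen single bond becomes a double bond; the class of this step holds steps that start from one molecule, taken from a public data set and computed anew, that share one pattern of such changes with it. In the steps of one class the same bonds change and the same ones share an atom; the members have at most 10 non-hydrogen atoms.

The reactant is an open chain of three nitrogen atoms, with an unlabelled amino group at one end and an ethyl group at the other. It holds no ring and no multiple bond, and it carries no formal charge. The central nitrogen, N3, bears H3 and the amino group. Its neighbour N9 bears one hydrogen and is attached to the ethyl group through C7, a methylene carbon with two hydrogens; C2 is the methyl carbon of that group, with three hydrogens. One molecule enters the step and two leave it. The bond C7-C2 breaks, which separates the methyl carbon from the chain, and the bond N3-H3 breaks, which frees H3 from the central nitrogen. The new bond C2-H3 makes methane of C2, and N3-N9 rises to a double bond. At the saddle point, H3, N3, N9, C7 and C2 form a ring of five atoms. In the other product N3 bears the amino group and no hydrogen, N9 bears one hydrogen and a formal positive charge, and C7, a methylene end, bears a formal negative charge.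

On geometries from B3LYP-D3(BJ)/def2-SVP throughout: electronic energies in the gas phase, with barriers from the minimum at the reactant end of the path. Between B3LYP-D3(BJ)/def2-SVP and ωB97M-V/def2-TZVP this step's barrier moves by +6.0 kcal/mol: from 66.0 kcal/mol to 72.0 kcal/mol. The 57 steps of its class computed alike show +7.3 kcal/mol in the median for that change, eight of ten between +5.9 kcal/mol and +8.8 kcal/mol: this step lies inside that span. What carries over to a next step computed alike is the barrier at B3LYP-D3(BJ)/def2-SVP plus the class's median, with an allowance of 1.5 kcal/mol, as an estimate of the barrier at ωB97M-V/def2-TZVP: it held in eight of ten or more of these steps. Left as it stands, this step's 66.0 kcal/mol at B3LYP-D3(BJ)/def2-SVP lies 6.0 kcal/mol from its barrier at ωB97M-V/def2-TZVP; adding the median gives 73.3 kcal/mol and leaves 1.3 kcal/mol: within the allowance. This step belongs to the 57 steps counted.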